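In `C[Si:3](C)(C)[C:5](c1cc(F)cc(F)c1)=[O:7]>>C[Si:3](C)(C)[O:7][C:5]c1cc(F)cc(F)c1`, Si3-O7 has to be made and Si3-C5 has to be broken. The step drawn here, read from left to right, is a 1,2-shift of silicon from carbon to oxygen in an acylsilane.

What is the molecule on the left? It is an acylsilane, with C5 as a carbonyl carbon. C5 carries three partners: O7 through a double bond, Si3 through a single bond, and a phenyl ring through a single bond. The ring bears two fluorine atoms, both meta to C5. Si3 holds three methyl groups besides C5.

What is the molecule on the right? It is a carbene. C5 is drawn with two neighbours, O7 and the phenyl ring, and with no hydrogen. O7 stands between C5 and Si3, and with the three methyl groups on Si3 it makes up a trimethylsilyloxy group on C5.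

What becomes of the link between C5 and O7? C5-O7 drops to a single bond.

How do the reacting atoms differ between the two sides? O7 has one neighbour on the left and two on the right. C5 has three neighbours on the left and two on the right.

Do the two sides hold the same atoms? They do: the two molecules are isomers.

By reaction energy is meant the difference between the reactant and the product, each at its lowest located minimum; one set of geometries, optimised at B3LYP-D3(BJ)/def2-SVP, serves both levels; all energies are electronic energies in the gas phase.

This step's reaction energy is 28.3 kcal/mol at B3LYP-D3(BJ)/def2-SVP and 24.7 kcal/mol at B3LYP-D3(BJ)/def2-TZVP: a shift of -3.6 kcal/mol.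

In this class, with 105 steps counted, the shift has a median of -3.7 kcal/mol, eight of ten from -4.2 kcal/mol to -3.3 kcal/mol; this step is among those counted and lies inside that span.

As to a further step of the class, the class's rule gives its reaction energy at B3LYP-D3(BJ)/def2-TZVP as the one at B3LYP-D3(BJ)/def2-SVP less 3.7 kcal/mol; the margin is 0.5 kcal/mol, as far as that span reaches from the median; what the margin covers is the shift's spread among the counted steps, not the error of either level.

Worked on this step, 28.3 kcal/mol less 3.7 kcal/mol makes 24.6 kcal/mol, against 24.7 kcal/mol at B3LYP-D3(BJ)/def2-TZVP; the difference, 0.1 kcal/mol, is inside the margin.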